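What can be read off the two structures before any number is asked for? In the hydrogen member, `Oc1cc[cH:6][nH:4]1`, a five-membered ring holds N4 and its neighbour C6, and C6 carries H6. The hydroxyl group sits on the ring carbon on the other side of N4. The methyl member, `C[n:4]1c(O)cc[cH:6]1`, is the same ring with the same hydroxyl group. The one change is the group on N4, an atom that takes on a new bond in the step. As drawn, C6-H6 breaks and N4-H6 forms, and the three reacting atoms make a three-membered ring at the transition state. The products, `OC1=CC=[C-:6][NH2+:4]1` and `C[NH+:4]1[C-:6]=CC=C1O`, carry a formal positive charge on N4 and a formal negative charge on C6.

What would one guess from this alone? The forecaster reasoned that the barrier should depend on how well the ring takes up a positive charge at N4 and a negative one at C6. It reasoned that the hydroxyl group would cancel between the members. A methyl group was expected to support the growing positive charge on nitrogen better than a hydrogen would. The forecaster argued that any cost of having the methyl group beside the moving hydrogen would only partly offset this. The forecaster thought the main cost of the shift would be shared by both members, so it expected only a narrow gap.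

To test this, a convention for the energies has to be fixed: the level is ωB97M-V/def2-TZVP//B3LYP-D3(BJ)/def2-SVP in the gas phase and the energies are given in electronic energy, unless something else is named; a barrier is counted from the minimum at the reactant end of the path. Which member has the easier climb? By the calculation, the blind forecast that the methyl member would have the lower barrier holds: the barrier in electronic energy above the minimum at the reactant end of the path at ωB97M-V/def2-TZVP//B3LYP-D3(BJ)/def2-SVP in the gas phase for the methyl member, 88.0 kcal/mol, is lower than that for the hydrogen member, 89.9 kcal/mol. How wide is the gap? The calculation gives that the barrier in electronic energy above the minimum at the reactant end of the path at ωB97M-V/def2-TZVP//B3LYP-D3(BJ)/def2-SVP in the gas phase of the methyl member lies 1.9 kcal/mol below that of the hydrogen member. On its size, the blind forecast of 2.0 kcal/mol for the gap by which the methyl member would lie below the other, both barriers taken in electronic energy above the minimum at the reactant end of the path at ωB97M-V/def2-TZVP//B3LYP-D3(BJ)/def2-SVP in the gas phase, came out 0.1 kcal/mol too large, which counts as a hit.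

Is the transition state altered by the change? A word on measure comes before that: the bond orders are of Wiberg's kind, in the IAO basis, at B3LYP-D3(BJ)/def2-SVP. N4-H6 is the bond to ask about at the changed atom, and C6-H6 is its counterpart. The calculation finds that C6-H6 and N4-H6 are about equally far along at the transition state of the hydrogen member, and at the transition state of the methyl member, C6-H6 and N4-H6 are about equally far along. On its place along the path, the transition state is late in both members. Set side by side, the two members are about the same in the N4-H6 distance, the C6-H6 distance, the mean share of their change in bond order that the two forming and breaking bonds have made and the synchronicity, all at the transition state.

Where does the step end? According to the calculation, the reaction energy in electronic energy between the minima at the two ends of the path at ωB97M-V/def2-TZVP//B3LYP-D3(BJ)/def2-SVP in the gas phase for the hydrogen member, 77.8 kcal/mol, is higher than that for the methyl member, 76.0 kcal/mol.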